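Which bonds have to be made and broken in `[CH2:7]=[NH+:4][CH2-:5].C[C:1]#[C:6]CO>>C[C:1]1=[C:6](CO)[CH2:5][NH:4][CH2:7]1`?

As drawn, from left to right, this step is a 1,3-dipolar cycloaddition of an azomethine ylide to an alkyne. Two bonds have to be made, C7-C1 and C5-C6. No bonded pair of atoms comes apart: C7-N4 drops to a single bond and C1-C6 drops to a double bond. The ylide on the left is a chain of three atoms. C7 is a methylene end joined by a double bond to N4, which carries the positive charge and one hydrogen, and a single bond joins N4 to C5, a methylene end with the negative charge. The alkyne is a chain of four carbons with its triple bond between C1 and C6; C1 bears a methyl group and C6 a hydroxymethyl group. The product is a neutral five-membered ring of C1, C6, C5, N4 and C7, with a double bond between C1 and C6, and N4 bears one hydrogen.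

The geometries come from B3LYP-D3(BJ)/def2-SVP and stay the same at both levels; by reaction energy is meant the difference between the separate, relaxed molecules of the two sides; the energies are electronic, in the gas phase. The reaction energy of this step is -82.1 kcal/mol at B3LYP-D3(BJ)/def2-SVP, -86.7 kcal/mol at ωB97M-V/def2-TZVP, a shift of -4.6 kcal/mol. Among the 482 steps counted for this class, shifts run from -5.5 kcal/mol to -1.4 kcal/mol in eight cases of ten, with a median of -3.8 kcal/mol; this step, one of those counted, lies inside that span. As to a further step of the class, take 3.8 kcal/mol off its reaction energy at B3LYP-D3(BJ)/def2-SVP to estimate the one at ωB97M-V/def2-TZVP, usually to within 2.4 kcal/mol, as far as that span reaches from the median; what the margin covers is the shift's spread among the counted steps, not the error of either level. Worked on this step, -82.1 kcal/mol less 3.8 kcal/mol makes -85.9 kcal/mol, where ωB97M-V/def2-TZVP gives -86.7 kcal/mol, 0.8 kcal/mol away, inside the margin.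

How often such an estimate holds was counted on some computed cases of the class; for further cases it may hold less often.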